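The forecaster's first thought, looking at these two identical cumulenes, was that they would add across each other head to tail. The forecaster pictured the nitrogen lone pair of one molecule as the nucleophile that would attack the central carbon of the other. The forecaster reasoned that this carbon should be electron poor since it carries two double bonds to nitrogen.

Let us put the structures on the board before we go on. We have `N=[C:6]=[NH:7].N=[C:4]=[NH:3]>>N=[C:6]1[NH:7][C:4](=N)[NH:3]1`, and partner A is `N=C=N`, which bears N3 and C4, and partner B is `N=C=N`, which bears C6 and N7. As drawn, two bonds form, N7-C4 and C6-N3, and they close a four-membered ring in which carbon and nitrogen alternate. Each ring carbon keeps one imine group outside the ring.

Now, the two molecules are the same, and yet the forecaster expected the two new bonds to differ at the saddle point. It reasoned that a lone pair approaching a cumulene carbon would make a directed attack, so that one bond should run on while the other would still be long. The forecaster assumed that C6-N3 would be the advanced one and that N7-C4 would be the long one. For the energy, the forecaster argued that the cumulene conjugation of both molecules would have to be disrupted and that a small ring would have to be built. It thought that the outer imine groups would do little for the developing charges, so the barrier was expected to be high. With one bond largely made and the other partly made, the forecaster judged that the transition state should be central.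

So much for the whiteboard reasoning; we turn to the geometry of the saddle point, where the reacting atoms form a ring of four atoms. The optimised structure has C6-N3 at 1.71 Å at the transition state. The forecast of 1.65 Å for C6-N3 came out 0.06 Å too short, which counts as a hit. Across the ring we find N7-C4 at 2.20 Å. For this contact, the forecast of 2.35 Å for N7-C4 came out 0.15 Å too long, which counts as a hit. For reference, the ring once closed shows N7-C4 at 1.42 Å at the product end of the path and C6-N3 at 1.42 Å.

Next we ask what the climb costs. A word on conventions: barriers are counted from the complex of the two partners; unless something else is named they are given in electronic energy, in the gas phase, at ωB97M-V/def2-TZVP//B3LYP-D3(BJ)/def2-SVP. In the calculation the two molecules face a barrier of 38.9 kcal/mol in electronic energy above the complex of the two partners at ωB97M-V/def2-TZVP//B3LYP-D3(BJ)/def2-SVP in the gas phase. The blind forecast of 33.0 kcal/mol for the barrier in electronic energy above the complex of the two partners at ωB97M-V/def2-TZVP//B3LYP-D3(BJ)/def2-SVP in the gas phase came out 5.9 kcal/mol too low.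

The remaining question is where on the path the saddle point sits, and for that we need the bond orders. Here charges are IAO charges and bond orders are Wiberg bond orders in the IAO basis, at B3LYP-D3(BJ)/def2-SVP. On that scale C6-N3 has made 55% of its change in bond order at the transition state, while N7-C4 has made 17% of its change in bond order. Over both, the two forming bonds have made 36% of their change in bond order on average. As to the position, the blind forecast that the transition state would be central does not hold: the saddle point is early.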